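`N#Cc1cccc([C:2]2=[CH:6][CH2:9][CH2:4]2)c1>>N#Cc1cccc([C:2]([CH:6]=[CH2:9])=[CH2:4])c1`

`NC(=O)[C:2]1=[CH:6][CH2:9][CH2:4]1>>NC(=O)[C:2]([CH:6]=[CH2:9])=[CH2:4]`

The pair shown is made of two reactions of a single class: from left to right as drawn, an electrocyclic ring opening of a cyclobutene each time.

Both reactions share one core: the left-hand side holds a four-membered carbon ring with one double bond in it and one group on that double bond. Going round the ring, the atoms are C2, C6, C9 and C4, with C2 double-bonded to C6 and C4 joined back to C2. The right-hand side of each reaction holds an open chain of four carbons in the order C4, C2, C6, C9, with two double bonds and a methylene end at C4 and at C9. The bond changes are the same for the 3-cyanophenyl member and the carbamoyl member. C9-C4 breaks, and the ring is gone. C2-C4 rises to a double bond. C9-C6 rises to a double bond. C6-C2 drops to a single bond. The one group changed is the one on C2: a 3-cyanophenyl group in the 3-cyanophenyl member, a carbamoyl group in the carbamoyl member. On both sides it stands directly on C2, an atom whose bonds change. In the 3-cyanophenyl member, a benzene ring carbon is bonded to C2, and the cyano group sits two ring bonds from that carbon. In the carbamoyl member, the carbonyl carbon is bonded to C2.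

Which member has the lower, that is the more negative, reaction energy is said only for differences above 1.0 kcal/mol; what is compared throughout is the electronic reaction energy at B3LYP-D3(BJ)/def2-SVP; the same structures, those optimised in the gas phase, are used in both media; right-hand side less left-hand side, taken between the reactant and the product, each at its lowest located minimum: that is either member's reaction energy.

The 3-cyanophenyl member's reaction energy in the gas phase amounts to -5.9 kcal/mol, the carbamoyl member's to -8.2 kcal/mol: the carbamoyl member is lower in reaction energy by 2.3 kcal/mol.

In a conductor-like polarizable continuum model of toluene the reaction energy of the 3-cyanophenyl member is -6.1 kcal/mol and that of the carbamoyl member -7.9 kcal/mol; the two differ by 1.8 kcal/mol, with the carbamoyl member the lower.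

Subtracting the 3-cyanophenyl member's reaction energy from the carbamoyl member's gives the energy of a formal exchange: the carbamoyl member's reaction forwards, the 3-cyanophenyl member's backwards.

As the medium changes, the 3-cyanophenyl member's reaction energy shifts by -0.2 kcal/mol, the carbamoyl member's by +0.3 kcal/mol; the difference reads -2.3 kcal/mol in the gas phase and -1.8 kcal/mol in the conductor-like model of toluene and so changes by 0.5 kcal/mol.

For this class the count runs over 177 pairs, which draw on 120 reactions: 0.2 kcal/mol is the median size of a difference's change, 0.4 kcal/mol that of a reaction energy's shift; in eight pairs out of ten the change is 0.4 kcal/mol or less; ranking is possible in the gas phase for 114 pairs: in the conductor-like model of toluene the ranking comes out the same in 108, opposite in none, too close to call in 6; this pair was itself counted.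

If the pair is a new one of this class, estimate the difference in the conductor-like model of toluene by the one in the gas phase; eight times out of ten the two lie within 0.4 kcal/mol; in 108 of the 114 ranked pairs the lower member stays the same; the 0.2 kcal/mol of a difference compares with 0.4 kcal/mol for a reaction energy on its own: at least double; agreement between the two settings is counted; the accuracy of the continuum model is a separate matter.

For this pair the rule is off by 0.5 kcal/mol, a miss outside the 0.4 kcal/mol that covers eight pairs in ten; and the carbamoyl member keeps the lower reaction energy from the gas phase to the conductor-like model of toluene.

How often such an estimate holds was counted on some computed cases of the class; for further cases it may hold less often.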